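The reactant `[CH2:5]=[CH:3][CH:1](N)C[C:7](C)=[O:8]` carries three groups along a short chain. C1 bears an amino group and a vinyl group, whose carbons are C3 and C5. One methylene unit away sits C7, the carbon of a methyl ketone, with O8 as its oxygen. H5 is a hydrogen on the terminal vinyl carbon C5. With labels the reactant is `C[C:7](C[CH:1](N)[CH:3]=[CH2:5])=[O:8]`.

Which bonds have to change? The products are the aminocyclopropanol `C[C:7]1([OH:8])C[CH:1]1N` and acetylene, `[CH:5]#[CH:3]`. C1-C7 forms and closes a ring of three carbons. O8-H5 forms and turns the ketone oxygen into a hydroxyl group. C1-C3 breaks and frees the two vinyl carbons. C5-H5 breaks. The reacting atoms C1, C3, C5, H5, O8 and C7 make up a ring of six atoms at the transition state.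

What would one expect from the structures alone? The forecaster reasoned that the ketone double bond is given up for a small ring and an alcohol. It reasoned that the vinyl group would have to become a linear alkyne. The forecaster argued that a vinylic hydrogen is tightly bound and distant from the oxygen, so that the cyclic arrangement should be distorted. The forecaster thought that the amino group on C1 would not compensate for this, and a very high barrier was expected. The forecaster judged that the reaction should be strongly uphill, so the transition state should be late. It expected C5-H5 to stretch first, with O8-H5 expected to form only after the skeleton had reorganized. The forecaster concluded that this lack of synchrony should give a path in two stages through one transition state.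

Two conventions come next. For the energies, energies are given in electronic energy at B3LYP-D3(BJ)/def2-SVP in the gas phase, unless something else is named, and a barrier is counted from the minimum at the reactant end of the path. For the bonds, by bond order is meant the Wiberg bond order in the IAO basis, by charge the IAO charge.

Where do the four bonds stand at the top of the path? The thing to look at is H5 between C5 and O8, and C1 between C3 and C7. The calculation gives the following for the saddle point: 58% into the stretch of the path in which the bonds change, the electronic energy at B3LYP-D3(BJ)/def2-SVP in the gas phase stands at 96.3 kcal/mol above the minimum at the reactant end of the path; C1-C7 is 1.90 Å long (bond order 0.46), O8-H5 is 1.15 Å long (0.51), C1-C3 is 2.30 Å long (0.31), C5-H5 is 1.44 Å long (0.36).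

How high is that? The calculation gives a barrier of 96.3 kcal/mol in electronic energy above the minimum at the reactant end of the path at B3LYP-D3(BJ)/def2-SVP in the gas phase. On the same geometries it gives a barrier of 99.0 kcal/mol in electronic energy above the minimum at the reactant end of the path at ωB97M-V/def2-TZVP//B3LYP-D3(BJ)/def2-SVP in the gas phase. On the height: the blind forecast of 76.0 kcal/mol for the barrier in electronic energy above the minimum at the reactant end of the path at B3LYP-D3(BJ)/def2-SVP in the gas phase came out 20.3 kcal/mol too low.

Where on the path does the transition state lie? On its position: the blind forecast that the transition state would be late holds: judged by how far the bond changes have come, the transition state is late.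

Does the hydrogen leave its carbon and reach the oxygen in sequence? According to the calculation, at the transition state, C5-H5 and O8-H5 are about equally far along. On the sequence: the blind forecast that C5-H5 would change before O8-H5 along the path stays open: the calculation does not settle it.

How many stages does the path have? On its shape: the forecast that the path would run in two stages does not hold: the path runs in one stage.

What remains to be seen at the product end? There the ring bond, the hydroxyl group and the distance between C1 and the departing acetylene are the things to look at. By the calculation, 98% into the stretch of the path in which the bonds change, the electronic energy at B3LYP-D3(BJ)/def2-SVP in the gas phase stands at 75.9 kcal/mol above the minimum at the reactant end of the path; C1-C7 is 1.61 Å long (bond order 0.85), O8-H5 is 0.97 Å long (0.80), C1-C3 is 2.54 Å long (0.03), C5-H5 is 1.86 Å long (0.06).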